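A: Here is the step: `C1COC([C:2]2=[CH:9][C@H:1]([SiH3:8])[CH:6]=[CH:4]2)O1>>C1COC([C:2]2=[CH:4][C@@H:6]([SiH3:8])[CH:1]=[CH:9]2)O1`. The carbon ring has five members. C1 carries the silyl group and one hydrogen, and its ring neighbours are C9 and C6.

B: Where is the dioxolane ring?

A: It hangs on C2, and C2 is double-bonded to C9. C6 is double-bonded to C4, and C4 carries only a hydrogen. On the right side of the arrow the silyl group stands on C6.

B: Then which bonds change?

A: Si8-C6 forms and Si8-C1 breaks. C1-C9 and C4-C2 each rise to a double bond, while C6-C4 and C2-C9 each drop to a single bond.

A: The step drawn here, read from left to right, is a [1,5]-sigmatropic shift of a silyl group around a cyclopentadiene ring.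

B: One saddle point connects these two structures. Which number is its barrier, and how far does that number move when we change what we count?

A: We need a reference. Energies are given in electronic energy at ωB97M-V/def2-TZVP//B3LYP-D3(BJ)/def2-SVP in the gas phase, unless something else is named, and a barrier is counted from the reactant at its lowest located minimum. For this saddle point the calculation finds a barrier in electronic energy above the reactant at its lowest located minimum at ωB97M-V/def2-TZVP//B3LYP-D3(BJ)/def2-SVP in the gas phase that comes to 13.7 kcal/mol.

B: What comes in beyond the bare electronic energy?

A: The next term is the vibrational energy that a molecule keeps even in its lowest vibrational state. With that term the step has a barrier in electronic energy with zero-point energy above the reactant at its lowest located minimum at ωB97M-V/def2-TZVP//B3LYP-D3(BJ)/def2-SVP in the gas phase that comes to 13.5 kcal/mol. Going from electronic energy to electronic energy with zero-point energy at B3LYP-D3(BJ)/def2-SVP in the gas phase moves the barrier, counted from the reactant at its lowest located minimum, by 0.3 kcal/mol, which counts as about the same.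

B: And the thermal terms?

A: Enthalpy brings a barrier in enthalpy above the reactant at its lowest located minimum at ωB97M-V/def2-TZVP//B3LYP-D3(BJ)/def2-SVP in the gas phase that comes to 13.0 kcal/mol. The free energy comes out as a barrier in free energy (harmonic, 1 atm) above the reactant at its lowest located minimum at ωB97M-V/def2-TZVP//B3LYP-D3(BJ)/def2-SVP in the gas phase that comes to 13.9 kcal/mol.

B: What of the low modes and the standard state?

A: Treating the low modes gives a barrier in free energy (low modes after Grimme, 1 atm) above the reactant at its lowest located minimum at ωB97M-V/def2-TZVP//B3LYP-D3(BJ)/def2-SVP in the gas phase that comes to 14.0 kcal/mol. For the standard state, the harmonic treatment has a barrier in free energy (harmonic, 1 M) above the reactant at its lowest located minimum at ωB97M-V/def2-TZVP//B3LYP-D3(BJ)/def2-SVP in the gas phase that comes to 13.9 kcal/mol. The treatment of the low modes has a barrier in free energy (low modes after Grimme, 1 M) above the reactant at its lowest located minimum at ωB97M-V/def2-TZVP//B3LYP-D3(BJ)/def2-SVP in the gas phase that comes to 14.0 kcal/mol.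

B: Keep the geometries and change the method. What then?

A: Keeping the structures of the saddle point and of the minima on both sides as B3LYP-D3(BJ)/def2-SVP gave them, the barrier in electronic energy above the reactant at its lowest located minimum in the gas phase is 14.9 kcal/mol at B3LYP-D3(BJ)/def2-SVP, 15.1 kcal/mol at B3LYP-D3(BJ)/6-31G(d), 14.8 kcal/mol at B3LYP-D3(BJ)/def2-TZVP, 13.5 kcal/mol at M06-2X/6-311+G(d,p) and 13.7 kcal/mol at ωB97M-V/def2-TZVP. Taking the shifts one at a time, going from B3LYP-D3(BJ)/def2-SVP to B3LYP-D3(BJ)/6-31G(d)//B3LYP-D3(BJ)/def2-SVP, in electronic energy in the gas phase, moves the barrier, counted from the reactant at its lowest located minimum, by 0.1 kcal/mol, which counts as about the same. For the larger basis, going from B3LYP-D3(BJ)/def2-SVP to B3LYP-D3(BJ)/def2-TZVP//B3LYP-D3(BJ)/def2-SVP, in electronic energy in the gas phase, moves the barrier, counted from the reactant at its lowest located minimum, by 0.1 kcal/mol, which counts as about the same. With the other functional, going from B3LYP-D3(BJ)/def2-SVP to M06-2X/6-311+G(d,p)//B3LYP-D3(BJ)/def2-SVP, in electronic energy in the gas phase, lowers the barrier, counted from the reactant at its lowest located minimum, by 1.4 kcal/mol.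

B: And with a continuum around the molecule?

A: For the polar medium, going from the gas phase to a conductor-like polarizable continuum model of acetonitrile at B3LYP-D3(BJ)/def2-SVP, in electronic energy, moves the barrier, counted from the reactant at its lowest located minimum, by 0.8 kcal/mol, which counts as about the same. The second model has it this way: going from the gas phase to the SMD (solvation model based on density) continuum model of acetonitrile at B3LYP-D3(BJ)/def2-SVP, in electronic energy, moves the barrier, counted from the reactant at its lowest located minimum, by 0.8 kcal/mol, which counts as about the same. For the other medium, going from the gas phase to a conductor-like polarizable continuum model of toluene at B3LYP-D3(BJ)/def2-SVP, in electronic energy, moves the barrier, counted from the reactant at its lowest located minimum, by 0.4 kcal/mol, which counts as about the same. The second model there gives the same kind of answer: going from the gas phase to the SMD (solvation model based on density) continuum model of toluene at B3LYP-D3(BJ)/def2-SVP, in electronic energy, moves the barrier, counted from the reactant at its lowest located minimum, by 0.3 kcal/mol, which counts as about the same.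

B: Where does the step lead?

A: The path has a reaction energy of 0.5 kcal/mol in electronic energy between the minima at the two ends of the path at B3LYP-D3(BJ)/def2-SVP in the gas phase. The step shows a reaction energy of 0.6 kcal/mol in electronic energy between the minima at the two ends of the path at ωB97M-V/def2-TZVP//B3LYP-D3(BJ)/def2-SVP in the gas phase.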